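`C[C:5]1=[CH:2][CH:9]=[CH:1]C1.C[CH:7]=[O:6]>>C[C@@:5]12C[C@@H:1]([CH:9]=[CH:2]1)[C@@H:7](C)[O:6]2`

`Cl[C:5]1=[CH:2][CH:9]=[CH:1]C1.C[CH:7]=[O:6]>>C[C@H:7]1[C@@H:1]2C[C@@:5](Cl)([CH:2]=[CH:9]2)[O:6]1`

Read from left to right, both reactions drawn here are of one class: each is a hetero-Diels-Alder reaction of a diene with a heterodienophile.

The single change between the two structures is the group on C5: the methyl member carries a methyl group there, the chloro member a chlorine atom. In each member the diene is a substituted cyclopentadiene, a ring of five atoms with double bonds C2-C5 and C1-C9 and a methylene carbon between C1 and C5. The heterodienophile is acetaldehyde, with a methyl group on C7 of its C7-O6 double bond. Two bonds form, C1-C7 and C5-O6, and no bond breaks. In the same step C2-C5, C1-C9 and C7-O6 each drop to a single bond, and C9-C2 rises to a double bond. The varied group stands on C5, a reacting atom: C5-O6 forms there. Each product is bicyclic: a ring of six atoms, C5, O6, C7, C1, C9 and C2, is bridged by the methylene carbon between C1 and C5, and C5 bears both O6 and the varied group.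

The geometries come from B3LYP-D3(BJ)/def2-SVP for both levels; a gap is called only where it is larger than 1.0 kcal/mol; the zero of both barriers is the separated molecules; the barriers are given in electronic energy, in the gas phase.

For the methyl member the barrier at M06-2X/def2-TZVP is 19.1 kcal/mol, for the chloro member it is 21.8 kcal/mol: the methyl member has the lower barrier, by 2.7 kcal/mol.

The barriers at ωB97M-V/def2-TZVP are 18.3 kcal/mol for the methyl member and 21.0 kcal/mol for the chloro member, a gap of 2.7 kcal/mol with the methyl member as the lower.

From M06-2X/def2-TZVP to ωB97M-V/def2-TZVP the methyl member's barrier moves by -0.8 kcal/mol and the chloro member's by -0.8 kcal/mol: taken as the chloro member's barrier less the methyl member's, the gap is +2.7 kcal/mol before the change and after, the same to the tenth.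

Taking the counted pairs of the class together, 527 pairs of 530 reactions, the same change of level moves a barrier by 0.5 kcal/mol in the median and a pair's gap by 0.2 kcal/mol, sizes without sign; eight of ten gaps move by 0.4 kcal/mol or less; 379 of the pairs have a gap that is called at M06-2X/def2-TZVP: at ωB97M-V/def2-TZVP the order is kept in 361 of these, turned round in none and too close to call in 18; this pair is one of those counted.

When a further pair of the class is taken up, the gap at M06-2X/def2-TZVP carries over to ωB97M-V/def2-TZVP as it is, within 0.4 kcal/mol in eight cases of ten; against a gap's 0.2 kcal/mol, a barrier's own median move is 0.5 kcal/mol: twice as much or more; these numbers leave aside how near either level comes to the truth.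

This pair's gap moves by 0.0 kcal/mol, within the allowance of 0.4 kcal/mol; the methyl member has the lower barrier at M06-2X/def2-TZVP and at ωB97M-V/def2-TZVP alike: the order holds.

How often such an estimate holds was counted on some computed cases of the class; for further cases it may hold less often.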